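`CC(C)(C)[C@@:6]1(C)[C:1](C)=[CH:2][C:3]1=O`

C3-C6 is the one bond that has to break in the step drawn as `CC(C)(C)[C@@:6]1(C)[C:1](C)=[CH:2][C:3]1=O>>CC(C)(C)/[C:6](C)=[C:1](\C)[CH:2]=[C:3]=O`. No new bond has to form between atoms that start apart; the other changes are a reshuffle along the chain of atoms already joined. C1-C6 rises to a double bond, C3-C2 rises to a double bond, and C2-C1 drops to a single bond.

The drawn reactant has a four-membered ring. C3 carries the carbonyl oxygen, C2 carries one hydrogen, C1 carries a methyl group, and C6 carries a methyl group and a tert-butyl group. C3-C6 therefore joins the carbonyl carbon to the carbon that holds the tert-butyl group. The drawn product has no ring: C6 and C1 are joined by a double bond, and C2, C3 and the oxygen form a chain of two double bonds.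

The step drawn here, read from left to right, is an electrocyclic ring opening of a cyclobutenone to a vinylketene.

The drawing takes me that far, and the rest goes to the calculation as questions. How stretched is C3-C6 at the saddle point? How far have C3-C2, C1-C6 and C2-C1 moved by then? Does either end of the breaking bond pick up charge? What does the opening cost, and where does it finish?

For what follows, charges are IAO charges and bond orders are Wiberg bond orders in the IAO basis, at B3LYP-D3(BJ)/def2-SVP. The ring bond starts with C3-C6 at 1.58 Å at the reactant end of the path, and the optimised saddle point has C3-C6 at 2.15 Å at the transition state. The breaking bond there keeps a C3-C6 bond order of 0.38, and C3-C6 has covered 61% of the way to its product bond order. The chain of atoms at that point shows a C3-C2 bond order of 1.39, a C1-C6 bond order of 1.32 and a C2-C1 bond order of 1.34. Placing this structure between the two ends, the saddle point is late, and the path has a single stage.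

Now the two ends of the breaking bond. The carbonyl carbon has 0.36 e on C3 at the reactant end of the path, and then 0.39 e on C3 at the transition state. Its partner has -0.02 e on C6 at the reactant end of the path, and then -0.06 e on C6 at the transition state.

That leaves the cost, which is what decides how I plan around a step. Read every energy as electronic energy at PBE0-D3(BJ)/def2-SVP on geometries from B3LYP-D3(BJ)/def2-SVP in the gas phase unless the sentence names something else, and every barrier as measured from the reactant at its lowest located minimum. In the calculation, the climb to the saddle point comes out as a barrier in electronic energy above the reactant at its lowest located minimum at PBE0-D3(BJ)/def2-SVP//B3LYP-D3(BJ)/def2-SVP in the gas phase that comes to 34.6 kcal/mol. The step closes with a 14.0 kcal/mol reaction energy in electronic energy between the reactant and the product, each at its lowest located minimum at PBE0-D3(BJ)/def2-SVP//B3LYP-D3(BJ)/def2-SVP in the gas phase.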